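`O=C[C:3]([CH:1]=[CH2:5])=[CH2:7].Brc1ccc(C[CH:2]=[O:8])cc1`

In this case each reacting atom has its own neighbours. In the first molecule, C3 bears a formyl group and is joined to the methylene end C7 and to C1, and C1 in turn carries the methylene end C5. The second molecule is an aldehyde: C2 bears a benzyl group with a bromine on its ring, para to the side chain, and O8 is the aldehyde oxygen. The reaction as drawn is `O=C[C:3]([CH:1]=[CH2:5])=[CH2:7].Brc1ccc(C[CH:2]=[O:8])cc1>>O=C[C:3]1=[CH:1][CH2:5][O:8][C@H:2](Cc2ccc(Br)cc2)[CH2:7]1`. As drawn, from left to right, this step is a hetero-Diels-Alder reaction of a diene with a heterodienophile.

Two bonds form, C7-C2 and C5-O8. A ring of six atoms closes in the product, with O8 as a ring member and the formyl group still on C3. As drawn, C2-O8, C7-C3 and C1-C5 each drop to a single bond, and C3-C1 rises to a double bond. The saddle point of this step and the minima on both sides were optimised at B3LYP-D3(BJ)/def2-SVP in gas phase; each other level named below is a single point on those geometries. At the saddle point the reacting atoms form a ring of six atoms, and the transition state is exo. What does a change of level do to the barrier of this one saddle point? How high is that barrier at each level? And how far apart do the two sides of the reaction lie? Unless something else is named, an energy here is an electronic energy at B3LYP-D3(BJ)/def2-SVP in the gas phase and a barrier is counted from the separated molecules.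

Two of the other levels keep the basis set of the optimisation. With the first of these, in electronic energy in the gas phase, the change from B3LYP-D3(BJ)/def2-SVP to B3LYP/def2-SVP//B3LYP-D3(BJ)/def2-SVP raises the barrier, counted from the separated molecules, by 9.4 kcal/mol. With the second, in electronic energy in the gas phase, the change from B3LYP-D3(BJ)/def2-SVP to ωB97X-D/def2-SVP//B3LYP-D3(BJ)/def2-SVP raises the barrier, counted from the separated molecules, by 3.6 kcal/mol. The third level has a basis set of its own. There, in electronic energy in the gas phase, the change from B3LYP-D3(BJ)/def2-SVP to M06-2X/6-31G(d)//B3LYP-D3(BJ)/def2-SVP raises the barrier, counted from the separated molecules, by 2.3 kcal/mol.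

Now the barriers themselves, in the same sequence, starting from the level of the geometry. The step has a barrier of 17.0 kcal/mol at B3LYP-D3(BJ)/def2-SVP in the gas phase, in electronic energy, above the separated molecules. The first single point gives a barrier of 26.4 kcal/mol at B3LYP/def2-SVP//B3LYP-D3(BJ)/def2-SVP in the gas phase, in electronic energy, above the separated molecules. The second returns a barrier of 20.6 kcal/mol at ωB97X-D/def2-SVP//B3LYP-D3(BJ)/def2-SVP in the gas phase, in electronic energy, above the separated molecules. The third brings a barrier of 19.3 kcal/mol at M06-2X/6-31G(d)//B3LYP-D3(BJ)/def2-SVP in the gas phase, in electronic energy, above the separated molecules.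

The two sides of the reaction come next, in the same sequence of levels. The step comes with a -32.8 kcal/mol reaction energy at B3LYP-D3(BJ)/def2-SVP in the gas phase, in electronic energy, between the separate, relaxed molecules of the two sides. The first single point yields a -26.0 kcal/mol reaction energy at B3LYP/def2-SVP//B3LYP-D3(BJ)/def2-SVP in the gas phase, in electronic energy, between the separate, relaxed molecules of the two sides. The second yields a -38.2 kcal/mol reaction energy at ωB97X-D/def2-SVP//B3LYP-D3(BJ)/def2-SVP in the gas phase, in electronic energy, between the separate, relaxed molecules of the two sides. The third yields a -38.5 kcal/mol reaction energy at M06-2X/6-31G(d)//B3LYP-D3(BJ)/def2-SVP in the gas phase, in electronic energy, between the separate, relaxed molecules of the two sides.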